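Which groups sit on and next to the reacting atoms? The step is drawn as `COC(=O)[C@@:7]12[C@](C)(CO)C[C@@H:6]([CH:4]=[CH:3]1)[O:9][C:8]2=O>>COC(=O)[C:7]1=[CH:3][CH:4]=[CH:6]C[C@@]1(C)CO.O=[C:8]=[O:9]`. The step drawn here, read from left to right, is a retro-Diels-Alder loss of carbon dioxide from the bicyclic adduct of a 2-pyrone and an alkene.

What does C7 carry? This bridgehead carbon has four carbon neighbours: the carbon of the methyl ester group, the lactone carbonyl carbon C8, the alkene carbon C3 and a ring carbon bearing a methyl group and a hydroxymethyl group.

What stands at the other bridgehead? C6 bears one hydrogen, the ring oxygen O9, the alkene carbon C4 and a methylene group. That methylene group is bonded to the same substituted ring carbon that sits next to C7.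

How are the two bridgeheads joined? Three bridges of two atoms each run between them. One is the alkene pair C3 and C4, each with one hydrogen. One is the lactone pair C8 and O9, with a carbonyl oxygen on C8. The third is the pair of saturated carbons.

Which bonds change? Two bonds break, C7-C8 and C6-O9, and the lactone bridge departs as carbon dioxide. In that molecule, O9-C8 rises to a double bond.

What is new in the carbon ring? C7-C3 rises to a double bond, C4-C6 rises to a double bond, and C3-C4 drops to a single bond. The bicycle has become a single ring of six carbons holding a conjugated diene, with the methyl ester group now on the alkene carbon C7.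

On geometries from B3LYP-D3(BJ)/def2-SVP throughout: electronic energies in the gas phase, with barriers from the reactant at its lowest located minimum. The barrier of this step: 28.7 kcal/mol at B3LYP/def2-SVP; 28.6 kcal/mol at B3LYP-D3(BJ)/def2-SVP; the move, -0.1 kcal/mol. Its class, 244 steps computed alike, has a median of -0.3 kcal/mol for that change, with eight of ten from -0.7 kcal/mol to +0.2 kcal/mol: this step lies inside that span. A small median move, -0.3 kcal/mol: the allowance is what to mind; for a next step computed alike expect the barrier at B3LYP-D3(BJ)/def2-SVP within 0.5 kcal/mol of its barrier at B3LYP/def2-SVP plus the class's median: the sum lay that near in eight of ten or more of the steps counted. This step's own barriers, 28.7 kcal/mol at B3LYP/def2-SVP and 28.6 kcal/mol at B3LYP-D3(BJ)/def2-SVP, differ by 0.1 kcal/mol; once the median is added the distance is 0.2 kcal/mol (the sum: 28.4 kcal/mol): within the allowance; for this one step adding the median widens the miss. This step is itself among the 244 steps counted.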